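Two bonds have to break in `CCOC(=O)[C@H](C)[c:8]1[n:2][s:3][c:6](=O)[o:4]1>>CCOC(=O)[C@H](C)[C:8]#[N+:2][S-:3].O=[C:6]=[O:4]`: C8-O4 and S3-C6. No bond forms between atoms that were apart, and the other two changes are changes of bond order, at C8-N2 and at C6-O4.

What does the reactant look like? The reactant `CCOC(=O)[C@H](C)[c:8]1[n:2][s:3][c:6](=O)[o:4]1` carries a ring of five atoms: two carbons, a nitrogen, a sulfur and an oxygen. Going round from the carbon with the side chain, C8 is bonded to N2, N2 to S3, S3 to C6, C6 to O4, and O4 to C8. C6 also bears a carbonyl oxygen outside the ring.

Where does the ring come apart? C8-O4 and S3-C6 both end at an atom of the C6-O4 bond, so cutting them frees C6 and O4 from the ring as one unit. C8, N2 and S3 stay bonded in a chain.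

What are the two products? The unit made of C6, O4 and the carbonyl oxygen is carbon dioxide, `O=[C:6]=[O:4]`, with C6 between two oxygens and a double bond to each. The other product is `CCOC(=O)[C@H](C)[C:8]#[N+:2][S-:3]`, a chain that ends in S3. In it C8-N2 is drawn as a triple bond, N2 bears a formal positive charge, S3 bears a formal negative charge, and the molecule is neutral overall.

What happens to the side chain? The carbon joined to C8 bears a hydrogen, a methyl group and the ethyl ester group, and none of its bonds changes in this step. It is a stereocentre and is drawn with one configuration on both sides of the reaction.

How high is the saddle point between these structures?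

No structure was relaxed in a solvent: each number there rests on single points at the gas-phase geometries and is set against the gas phase; energies are electronic, at B3LYP-D3(BJ)/def2-SVP, the barrier counted from the minimum at the reactant end of the path; 0.5 kcal/mol or less counts as about the same. For this step the calculation finds a barrier of 32.7 kcal/mol in the gas phase.

The conductor-like model lowers the barrier by 1.7 kcal/mol in acetonitrile and lowers it by 0.8 kcal/mol in toluene. SMD lowers the barrier by 2.4 kcal/mol in acetonitrile and lowers it by 1.2 kcal/mol in toluene. For acetonitrile SMD leaves the barrier 0.7 kcal/mol below the conductor-like model's, the larger of the two gaps between the models.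

By charge is meant the IAO charge. The labelled atoms as drawn are the ring atoms C8, N2, S3, C6 and O4, and the bonds that change at them are C8-O4 and S3-C6, which break, and C8-N2 and C6-O4, which are drawn as a triple and a double bond in the products. Signs aside, the labelled atoms bear 0.20 e less charge at the transition state than at the reactant end of the path. Of every 100 steps computed alike whose labelled atoms bear over 0.10 e less charge, signs aside, at the transition state, acetonitrile in the conductor-like model lowers the barrier in 31, leaves it about the same in 36 and raises it in 33: this step is one of the 31 with the lower barrier; in SMD acetonitrile lowers this step's barrier.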